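Read the drawing first: a methyl group and a formyl group share one ring carbon, and an ethyl ester group sits on the ring carbon next to it. The reaction as drawn is `CCOC(=O)[C:9]1=[CH:3][CH:2]=[CH:1][C@:8]1(C)[CH:6]=O>>CCOC(=O)[C:9]1=[C:8](C)[C@@H:1]([CH:6]=O)[CH:2]=[CH:3]1`. As drawn, from left to right, this step is a [1,5]-sigmatropic shift of an acyl group around a cyclopentadiene ring. The reactant is a ring of five carbons with two double bonds, one between C3 and C9 and one between C1 and C2. C8 is the one ring carbon with four bonds to carbon: its two ring neighbours, the methyl carbon, and C6, the carbon of the formyl group. C6 carries its oxygen and one hydrogen. On one side of C8 lies C9, which bears the ester group. On the other side lies C1, which bears one hydrogen, as do C2 and C3. C8 is a stereocentre as drawn. The formyl group leaves C8 for its ring neighbour C1: C6-C8 breaks and C6-C1 forms, with C6 keeping its oxygen and its hydrogen. The double bonds of the ring change places in the same step. C1-C2 drops to a single bond and C2-C3 rises to a double bond. C3-C9 drops to a single bond and C8-C9 rises to a double bond. The product is again a ring of five carbons, and its new double bond joins the carbon with the methyl group to the carbon with the ester group. C1 now bears the formyl group beside its hydrogen and is the stereocentre of the product. Geometries from B3LYP-D3(BJ)/def2-SVP; on them electronic energies in the gas phase, barriers from the reactant at its lowest located minimum. 14.1 kcal/mol at B3LYP-D3(BJ)/def2-SVP, 13.8 kcal/mol at B3LYP-D3(BJ)/def2-TZVP: this step's barrier moves by -0.3 kcal/mol between the two. The 136 steps of its class computed alike show +0.3 kcal/mol in the median for that change, eight of ten between -0.4 kcal/mol and +0.8 kcal/mol: this step lies inside that span. The class's median move, +0.3 kcal/mol, is small: what counts on a next step of this class computed alike is the allowance: the barrier at B3LYP-D3(BJ)/def2-SVP with the median added came within 0.7 kcal/mol of the barrier at B3LYP-D3(BJ)/def2-TZVP in eight of ten or more of these steps. For this step too the sum came within the allowance: 14.4 kcal/mol, 0.6 kcal/mol from its barrier at B3LYP-D3(BJ)/def2-TZVP; with nothing added the two barriers lie 0.3 kcal/mol apart; this step is one of the 136 steps counted.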